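What could the forecaster see, and what not? It saw the structures, the bonds that change, the level and the medium. It saw no number of the calculation. The step as drawn is `O=[C:3]1[C@H:5]2[CH:8]=[C:9](C(F)(F)F)[C@@H:6]([O:4]1)[CH:10]=[C:1]2Br>>O=[C:3]=[O:4].FC(F)(F)[c:9]1[cH:8][cH:5][c:1](Br)[cH:10][cH:6]1`. The step drawn here, read from left to right, is a retro-Diels-Alder loss of carbon dioxide from the bicyclic adduct of a 2-pyrone and an alkyne.

Start with what the drawing itself settles. The carbocycle of the reactant is six-membered and holds two double bonds. Bromine sits on C1 and the trifluoromethyl group on C9. C3, the carbonyl carbon, and O4 make up the bridge that joins C5 to C6. Two bonds must break, C5-C3 and C6-O4. O4-C3 rises to a double bond in the carbon dioxide that leaves, and the six carbons of the ring end up in an aromatic ring. The drawing stays silent on how much any of this costs, how long the two bridge bonds are at the top of the climb, and how far they have gone by then.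

So the forecaster had to reason. It argued that no new bond between heavy atoms had to form. The forecaster concluded that the whole cost would lie in stretching the two bridge bonds. The reward was expected to be large, with a new aromatic ring and a very stable small molecule. The forecaster judged that the bromine and the trifluoromethyl group should leave the barrier close to that of the unsubstituted lactone. The forecaster inferred a figure for the barrier from this large pull. Such a pull should give an early transition state, with both bridge bonds only moderately stretched. C5-C3 was expected to start the longer and to stand as the more stretched of the two in absolute length. The forecaster then guessed a length for each bond.

What has to be known now is whether a single saddle point connects the two sides, and how high it stands. The calculation locates a transition state with a single imaginary frequency of 593i cm-1. Before any energy can mean anything, its convention must be fixed: the level is ωB97M-V/def2-TZVP//B3LYP-D3(BJ)/def2-SVP in the gas phase, the energies are given in electronic energy and a barrier is counted from the reactant at its lowest located minimum, unless something else is named. The step then has a barrier that comes to 19.7 kcal/mol in electronic energy above the reactant at its lowest located minimum at ωB97M-V/def2-TZVP//B3LYP-D3(BJ)/def2-SVP in the gas phase. The blind forecast of 27.0 kcal/mol for the barrier in electronic energy above the reactant at its lowest located minimum at ωB97M-V/def2-TZVP//B3LYP-D3(BJ)/def2-SVP in the gas phase proved 7.3 kcal/mol too high. At the far end of the step lies a -45.8 kcal/mol reaction energy in electronic energy between the separate, relaxed molecules of the two sides at ωB97M-V/def2-TZVP//B3LYP-D3(BJ)/def2-SVP in the gas phase.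

Next comes the geometry, one bridge bond at a time. The optimised path takes C5-C3 through a C5-C3 distance of 1.56 Å at the reactant end of the path and then a C5-C3 distance of 1.77 Å at the transition state. The forecast of 2.25 Å for C5-C3 proved 0.48 Å too long.

What of the carbon-oxygen bond? For C6-O4 the structures give a C6-O4 distance of 1.46 Å at the reactant end of the path and then a C6-O4 distance of 1.91 Å at the transition state. The forecast of 2.05 Å for C6-O4 proved 0.14 Å too long, which counts as a hit. The guess that C5-C3 would be the longer of the two bonds at the transition state did not hold.

Lengths alone leave open how much of each bond is gone, and a sceptic wants a second measure. Bond orders are Wiberg bond orders in the IAO basis and charges are IAO charges, at B3LYP-D3(BJ)/def2-SVP. The bridge shows a C5-C3 bond order of 0.63 at the transition state and a C6-O4 bond order of 0.46. Around the ring the same structure has a C8-C9 bond order of 1.67 and a C1-C10 bond order of 1.65. Their neighbours stand at a C5-C8 bond order of 1.10 and a C5-C1 bond order of 1.10, and on the other side of the ring at a C9-C6 bond order of 1.13 and a C6-C10 bond order of 1.18. The departing fragment has an O4-C3 bond order of 1.41.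

What do the atoms of that fragment carry? O4 has -0.33 e on O4 at the reactant end of the path and then -0.39 e on O4 at the transition state.

Which bridge bond moves in the imaginary mode? Of the stretching of the two breaking bonds in the imaginary mode, C5-C3 makes up 47%, and the remainder belongs to the carbon-oxygen bond.

How far have the bonds come, counted against their whole change? C5-C3 has made 30% of its change in bond order at the transition state, and C6-O4 has made 49% of its change in bond order. At the transition state, C6-O4 is further along than C5-C3. The two breaking bonds have made 39% of their change in bond order on average at the transition state.

Does anything stand between reactant and products along the way? The path runs in one stage.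

That leaves the look of the saddle point. The blind forecast that the transition state would be early holds: the transition state is early.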